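Groups on and next to the reacting atoms, read from the drawing: `FC(F)(F)O[C:4]1=[C:1](Cl)[C:6](=[O:5])[C:7](=[O:2])[O:10]1>>[O+:2]#[C-:7].FC(F)(F)O[C:4](=[O:10])[C:1](Cl)=[C:6]=[O:5]`. As drawn, from left to right, this step is a loss of carbon monoxide from a furan-2,3-dione to an alpha-oxoketene. The left side is one molecule, a five-membered ring of O10, C4, C1, C6 and C7. C7 carries the carbonyl oxygen O2 and is bonded to the ring oxygen O10 on one side and to C6 on the other. C6 carries a second carbonyl oxygen, O5. C4 bears a trifluoromethoxy group beside O10, and C1 bears a chlorine; C1-C4 is the ring's carbon-carbon double bond. The right side is two molecules. One is carbon monoxide, made of C7 and O2, drawn with a formal minus charge on C7 and a formal plus charge on O2. The other is the open-chain alpha-oxoketene, which holds every remaining atom. Two bonds break, O10-C7 and C7-C6, both of them ring bonds at C7. No pair of atoms that was apart on the left is bonded on the right; what is new lies in the bonds between atoms already joined. C7-O2 rises to a triple bond. O10-C4 rises to a double bond, which makes C4 a carbonyl carbon. C6-C1 rises to a double bond, and C1-C4 drops to a single bond. C6 ends as the central carbon of the ketene unit, with double bonds to C1 and O5. The two reaction energies told here are taken between the separate, relaxed molecules of the two sides, as the product side's energy less the reactant side's; the geometries, the harmonic frequencies and the energies all come from one level, B3LYP-D3(BJ)/def2-SVP in the gas phase; throughout this class one molecule becomes two. In electronic energy the reaction energy is 9.8 kcal/mol, with zero-point energy 6.0 kcal/mol: this step's correction comes to -3.8 kcal/mol. Splitting one molecule into two turns some vibrations into free motion; each vibration holds zero-point energy even at absolute zero, and the product side carries less of that energy. Taking every class together, over 8,144 computed steps in which one molecule becomes two, none larger than 24 non-hydrogen atoms, -3.8 kcal/mol is the median correction, and from -5.0 kcal/mol to -2.4 kcal/mol lie four in five; so a step of no known class is estimated by its electronic reaction energy less 3.8 kcal/mol, with 1.4 kcal/mol as the margin. The 350 steps counted for this class have their median correction at -4.3 kcal/mol, and four in five of the corrections lie between -4.5 kcal/mol and -3.9 kcal/mol; the step told here stands over that range. The reaction energy with zero-point energy of a further step of this class is estimated by its electronic reaction energy less 4.3 kcal/mol, the margin being 0.4 kcal/mol (how far that range reaches from its median); neither margin says how accurate a reaction energy is at this level: each measures the spread of the correction. On this step the rule by the count of molecules gives 6.0 kcal/mol, which is the computed value to the tenth. With the class's median instead, 9.8 kcal/mol less 4.3 kcal/mol makes 5.5 kcal/mol, 0.5 kcal/mol away from the computed 6.0 kcal/mol, outside the class's margin of 0.4 kcal/mol; the nearer estimate is the coarser one.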